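Here is the step as drawn: `C=[C:4](O)[N:5](N)/[C:9](O)=[N:3]/C>>C=[C:4](O)[N:3](C)/[C:9](O)=[N:5]/N`. This step is classed by the bonds that change in it: a carbon-nitrogen bond forms, a carbon-nitrogen bond breaks, a carbon-nitrogen single bond becomes a double bond and a carbon-nitrogen double bond becomes a single bond; the other members are steps that start from one molecule, taken from a public data set and computed anew, that share this pattern. For the class it counts which bonds change and which of them share an atom, nothing else in the molecule; no member has more than 9 non-hydrogen atoms.

C4-N3 has to be made and N5-C4 has to be broken; in the same step N5-C9 rises to a double bond and C9-N3 drops to a single bond. The reactant is an uncharged open chain of six heavy atoms with three more attached as branches, and the drawing holds no ring. C4 is a doubly bonded carbon: a terminal methylene on one side, a hydroxyl group on another, N5 as its third neighbour. N5 is a three-connected nitrogen joined to C4 and C9, and its third substituent is an amino group, attached through a nitrogen-nitrogen bond. C9 stands between the two nitrogens and bears the second hydroxyl group. N3 is the two-connected nitrogen of the chain, doubly bonded to C9 and carrying a methyl group. At the saddle point C4, N5, C9 and N3 form a ring of four atoms. What is new in the product is the C4-N3 bond: N3 now bears the methyl group, C4 and C9, all through single bonds, and N5 now bears the amino group and C9 alone, with the double bond to C9.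

B3LYP-D3(BJ)/def2-SVP for energies, geometries and harmonic frequencies alike, an ideal gas at 298.15 K and 1 atm; in this class one molecule passes through the saddle point, and barriers count from the minimum at the reactant end of the path. To the electronic barrier are added the changes in zero-point energy and thermal enthalpy and the entropy term, which is minus the temperature times the change in entropy. This step's barrier is 65.4 kcal/mol in electronic energy and 63.4 kcal/mol in free energy: a correction of -2.0 kcal/mol. 76 steps counted for the class: a median correction of -1.8 kcal/mol, four in five between -3.2 kcal/mol and -0.7 kcal/mol; this step's correction lies inside that range. To estimate a further step of this class, take 1.8 kcal/mol off its electronic barrier and expect to be within 1.4 kcal/mol, as for at least four in five counted steps. Checked on this step itself: 63.6 kcal/mol from the rule, 63.4 kcal/mol from the calculation, a distance of 0.2 kcal/mol, inside the margin.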